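The forecaster could see the structures, the bonds that change, the level and the medium. The numbers of the calculation stayed hidden from it. I read the same drawing: `O=[C:8]1[NH:9][CH:3]1[CH3:4]>>O=[C:8]=[N:9][CH:3]=[CH2:4].[H][H]`.

I take the left side atom by atom. C8 carries the carbonyl oxygen. C8, N9 and C3 close a three-membered ring. N9 carries H9. C3 carries the methyl carbon C4, and H4 is one of the hydrogens on C4. On the right I see an open chain of oxygen, C8, N9, C3 and C4, beside a free hydrogen molecule. One bond forms: H9-H4. Three bonds break: C4-H4, C3-C8 and N9-H9. C3-C4 rises to a double bond. N9-C8 rises to a double bond as well.

Now the forecaster's reasoning, in short. The forecaster reasoned that pairing two hydrogens would be costly. It argued that a nonpolar bond would have to form while two strong bonds to hydrogen break. The forecaster thought that a three-membered ring holding a carbonyl should give up C3-C8 cheaply. The forecaster argued that the emerging isocyanate and vinyl groups would stabilise the developing unsaturation. The hydrogen on C4 would be unactivated, and the two departing hydrogens should meet at an angle that could not be ideal. The forecaster concluded with one figure for the barrier.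

The forecaster assumed that H9-H4 would already be substantially formed at the transition state. It reasoned that hydrogen pairing would become product-like quickly. The forecaster expected N9-H9 to be considerably stretched because the hydrogen on nitrogen would be the more acidic and mobile of the two. The forecaster pictured the ring bond partly broken and both hydrogens in transit. That should put the transition state roughly midway between reactant and product.

Now I open the calculation. Unless something else is named, an energy here is an electronic energy at ωB97M-V/def2-TZVP on geometries from B3LYP-D3(BJ)/def2-SVP in the gas phase, and a barrier is counted from the minimum at the reactant end of the path. The saddle point has a single imaginary frequency of 1727i cm-1. I go straight to its height. The calculation gives a barrier of 76.1 kcal/mol in electronic energy above the minimum at the reactant end of the path at ωB97M-V/def2-TZVP//B3LYP-D3(BJ)/def2-SVP in the gas phase. The blind forecast of 62.0 kcal/mol for the barrier in electronic energy above the minimum at the reactant end of the path at ωB97M-V/def2-TZVP//B3LYP-D3(BJ)/def2-SVP in the gas phase came out 14.1 kcal/mol too low. I note the other end of the path as well. Next comes a reaction energy of 3.3 kcal/mol in electronic energy between the minima at the two ends of the path at ωB97M-V/def2-TZVP//B3LYP-D3(BJ)/def2-SVP in the gas phase.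

I turn to the two hydrogens. The optimised saddle point has H9-H4 measuring 1.22 Å at the transition state. The forecast of 1.02 Å for H9-H4 came out 0.20 Å too short. The pair ends with H9-H4 measuring 0.76 Å at the product end of the path. Now the nitrogen side. The path starts with N9-H9 measuring 1.02 Å at the reactant end of the path and arrives at N9-H9 measuring 1.39 Å at the transition state. The forecast of 1.35 Å for N9-H9 came out 0.04 Å too short, which counts as a hit.

Two stretched bonds remain. The methyl side starts with C4-H4 measuring 1.10 Å at the reactant end of the path and arrives at C4-H4 measuring 1.33 Å at the transition state. The ring starts with C3-C8 measuring 1.48 Å at the reactant end of the path and opens to C3-C8 measuring 2.27 Å at the transition state.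

What moves in the imaginary mode? Of the stretching of the four forming and breaking bonds in the imaginary mode, H9-H4 makes up 60%. Of the stretching of the four forming and breaking bonds in the imaginary mode, N9-H9 makes up 22%. Of the stretching of the four forming and breaking bonds in the imaginary mode, C3-C8 makes up 0%.

I need a second measure now. By bond order is meant the Wiberg bond order in the IAO basis, by charge the IAO charge, at B3LYP-D3(BJ)/def2-SVP. For the hydrogens, the saddle point has H9-H4 with a bond order of 0.30 at the transition state, N9-H9 with a bond order of 0.42 and C4-H4 with a bond order of 0.60. The heavy atoms show C3-C8 with a bond order of 0.15, C3-C4 with a bond order of 1.36 and N9-C8 with a bond order of 1.69.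

I also check the hydrogen in transit from nitrogen. It carries a charge of 0.26 e on H9 at the reactant end of the path and then a charge of 0.02 e on H9 at the transition state.

Now I take each bond's progress in turn. C3-C8 has made 84% of its change in bond order. N9-H9 has made 53% of its change in bond order. C4-H4 has made 37% of its change in bond order. H9-H4 has made 30% of its change in bond order. The four forming and breaking bonds have made 51% of their change in bond order on average. Along the path the bonds change in one stage. Along the path N9-H9 lags behind C3-C8. Along the path N9-H9 and H9-H4 change together. As for the position of the saddle point, the blind forecast that the transition state would be central holds: the saddle point is central.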